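At what separation does a ring-closing carbon-carbon bond reach its saddle point, and how high does that saddle point stand? The step as drawn is `c1(cc(OC)c(c([c:4]1)OC[CH:1]=[CH2:2])/C=C/c1ccc(cc1)[N+](=O)[O-])/C=C/c1cc(c(cc1)OC)OC>>c1(/C=C/c2ccc(OC)c(OC)c2)[c:4]2c(c(c(c1)OC)/C=C/c1ccc([N+](=O)[O-])cc1)OC[C@H:1]2[CH2:2]`. In kind, the step is a five-membered ring closure by an aryl radical onto an allyl group. The radical carbon C4 belongs to the central benzene ring. One ring neighbour of C4 carries the allyloxy oxygen, and the other carries the alkenyl link to the dimethoxyphenyl ring. The next ring carbon beyond the oxygen-bearing one holds the alkenyl link to the nitrophenyl ring. From the oxygen, the allyl chain runs through a methylene group to C1, which is double-bonded to the terminal carbon C2. C1-C4 forms, so a ring closes through the oxygen and the methylene group. C2-C1 drops to a single bond, and the product is drawn with its unpaired electron on C2. How long is the forming bond at the transition state, and how far has C2-C1 changed there? The reactant has a C2-C1 length of 1.32 Å at the path's start. The saddle point shows C1-C4 measuring 2.33 Å in the transition state and C2-C1 at 1.34 Å at the saddle point. The optimised product has a C1-C4 separation of 1.52 Å at the product end of the path and C2-C1 at 1.48 Å at the product end. How much energy does the saddle point demand? For this question, barriers count from the reactant-side minimum, in gas-phase electronic energy. A neural network potential named OrbMol v2 produced both energies and geometries. The ring closure has a barrier of 2.3 kcal/mol. And where does the step finish? The calculation assigns it a reaction energy of -34.8 kcal/mol between the path's two minima. The path began from one starting conformer. The potential approximates ωB97M-V in def2-TZVPD.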